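`C[CH:6]=[CH2:2].N=[C:8]=[NH:7]`

Start with the bonds, since that is where you begin with any step. C2-C8 forms and C6-N7 forms. C6-C2 drops to a single bond, and N7-C8 drops to a single bond. The whole change is `C[CH:6]=[CH2:2].N=[C:8]=[NH:7]>>[H]/N=[C:8]1/[NH:7][CH:6](C)[CH2:2]1`.

Who are the players? One is `[CH2:2]=[CH:6]C`, a three-carbon alkene: C6 bears the methyl group and C2 is the methylene end. The other is `N=[C:8]=[NH:7]`, in which the carbon C8 is held by double bonds between two nitrogen atoms; N7 is one of them. The second nitrogen takes no part in the new bonds and keeps its double bond to C8 in `[H]/N=[C:8]1\[CH2:2][CH:6](C)[NH:7]1`. Trace the product with your finger and you pass C8, N7, C6 and C2 and return to C8. At the saddle point the reacting atoms form a ring of four atoms.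

Now you need an energy, and an energy needs a convention. For what comes next, the level is B3LYP-D3(BJ)/def2-SVP in the gas phase and the energies are given in electronic energy, unless something else is named; a barrier is counted from the separated molecules. The saddle point and the minima on both sides of it were optimised there; each further level is a single point on those structures.

What is open, then? How high is the barrier of this step? And by how much does the number differ when another level is named beside it?

Take the shifts one at a time, starting with the level whose name stands closest to the geometry's own. In electronic energy in the gas phase, the change from B3LYP-D3(BJ)/def2-SVP to B3LYP/def2-SVP//B3LYP-D3(BJ)/def2-SVP raises the barrier, counted from the separated molecules, by 4.6 kcal/mol. What about the next level, with another name and another basis set? In electronic energy in the gas phase, the change from B3LYP-D3(BJ)/def2-SVP to M06-2X/def2-TZVP//B3LYP-D3(BJ)/def2-SVP raises the barrier, counted from the separated molecules, by 6.3 kcal/mol. One level remains. In electronic energy in the gas phase, the change from B3LYP-D3(BJ)/def2-SVP to ωB97M-V/def2-TZVP//B3LYP-D3(BJ)/def2-SVP raises the barrier, counted from the separated molecules, by 5.2 kcal/mol.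

With the shifts in your notes, you can write down the barriers themselves in the same order of levels: the barrier in electronic energy above the separated molecules in the gas phase, always with the saddle point and the minima on both sides as optimised at B3LYP-D3(BJ)/def2-SVP, comes to 38.0 kcal/mol at B3LYP-D3(BJ)/def2-SVP, 42.6 kcal/mol at B3LYP/def2-SVP, 44.2 kcal/mol at M06-2X/def2-TZVP and 43.1 kcal/mol at ωB97M-V/def2-TZVP.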